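I start with the two molecules as drawn. One is `C=[N:7][NH:6]C`. N7 is doubly bonded to a methylene carbon and singly bonded to N6. N6 carries a hydrogen and a methyl group. The other molecule is `N/[CH:2]=[CH:1]\O`. C1 bears a hydroxyl group and a hydrogen. C2 bears an amino group and a hydrogen. The two carbons share a double bond.

Now the product, `C=[N:7][CH:1](O)[CH:2](N)[NH:6]C`. N7 is attached to C1 there, and N6 is attached to C2. The two nitrogens are no longer joined. I write the changes down. N7-C1 forms. N6-C2 forms. N6-N7 breaks. C1-C2 drops to a single bond. The methylene carbon stays doubly bonded to N7 on both sides of the arrow. The four reacting atoms, C1, C2, N6 and N7, make a ring of four atoms at the transition state.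

What is open? Do the two new bonds close side by side, or one after the other? Where on the way does the nitrogen-nitrogen bond give? Where does the transition state lie, and how high is it?

Two conventions, then I walk. On how I follow a bond, the bond orders are of Wiberg's kind, in the IAO basis. On energies, what follows is electronic energy at B3LYP-D3(BJ)/def2-SVP in the gas phase wherever nothing else is named, with each barrier counted from the complex of the two partners.

I walk from the reactant end. At my opening stop I look at the two carbon-nitrogen distances side by side, and at the bond between the nitrogens. The calculation finds that at 25% of the stretch of the path in which the bonds change the electronic energy at B3LYP-D3(BJ)/def2-SVP in the gas phase is 57.4 kcal/mol above the complex of the two partners, with N6-C2 at 2.68 Å (bond order 0.02), N7-C1 at 1.74 Å (0.57), N6-N7 at 1.42 Å (0.99).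

I commit to those three pairs of values and move on. What to look at next: the distance from N6 to C2, and the state of the link between the nitrogens at the top of the profile. Where is that top? As computed, the transition state lies at 62% of the stretch of the path in which the bonds change. There, at 62% of the stretch of the path in which the bonds change the electronic energy at B3LYP-D3(BJ)/def2-SVP in the gas phase is 64.9 kcal/mol above the complex of the two partners, with N6-C2 at 2.11 Å (bond order 0.37), N7-C1 at 1.46 Å (0.95), N6-N7 at 1.51 Å (0.84).

Now the question of sequence for the two new bonds. In the calculation, along the path N7-C1 changes before N6-C2. And the bond that has to go? Here along the path N6-N7 lags behind N7-C1. That leaves the pair at N6 to place against each other, and along the path N6-C2 and N6-N7 change together. Is there a resting place on the way? The profile shows that the path runs in two stages through a single transition state, with no minimum between them.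

The height remains. The top of the path corresponds to a barrier of 64.9 kcal/mol in electronic energy above the complex of the two partners at B3LYP-D3(BJ)/def2-SVP in the gas phase. A single-point energy on the same geometries yields a barrier of 64.2 kcal/mol in electronic energy above the complex of the two partners at ωB97M-V/def2-TZVP//B3LYP-D3(BJ)/def2-SVP in the gas phase.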